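Let us write up the bonds that have to be made and broken, labels and all: `c1cccc(-n2c(c3C(C)(C[C@@](c3c2C)(C)C(N)=O)C)[CH:3]=[O:7])c1.C1[N:1]([C@H]([C:2]([OH:9])=O)CC1)[C:8]1CCOC[CH:11]=1>>[OH:7][C@H:3](c1c2c(c(C)n1-c1ccccc1)[C@](C(=O)N)(CC2(C)C)C)[C@H:11]1COCC/[C:8]1=[N+:1]1\CCC[C@H]1[C:2](=O)[O-:9]`. C3-C11 forms, O7-H9 forms, and H9-O9 breaks. As drawn, the step is an addition of a proline enamine to an aldehyde. We read the rest off the board. C3 is the aldehyde carbon, with O7 on it, and H9 sits on O9 in the proline acid group. C8-C11 becomes a single bond, N1-C8 becomes double, and C3-O7 falls to a single bond. In the product, N1 carries a formal plus charge and O9 a formal minus charge.

How high is the barrier for all this? Does the answer depend on the kind of energy we quote? And where do we put the zero?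

We note on the board the setting: gas-phase electronic energy, with barriers counted from the isolated molecules, save where noted. OrbMol v2 (a neural network potential) produced the energies and geometries. The calculation gives the step a 9.8 kcal/mol barrier in electronic energy above the separated molecules. The path was traced from a single starting conformer.

Now we turn from the bare electronic energy to free energy. The treatment of low modes after Grimme places the entropy of each vibration between that of a harmonic oscillator and that of a free rotor, closer to the rotor the softer the vibration, while zero-point energy and enthalpy stay harmonic. Here the barrier measured from the separated molecules grows by 16.7 kcal/mol as free energy (298 K and 1 atm, low modes after Grimme) is used instead of electronic energy. We write down a 26.5 kcal/mol barrier in free energy above the isolated molecules.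

Next, the zero. Two partners offer us two places to count from: the separate molecules, or the pair once it has come together. The electronic barrier is 12.2 kcal/mol higher from the two partners' complex than from the separated molecules. On the board that reads as a 22.0 kcal/mol barrier in electronic energy above the complex of both partners. Beside it we put a 23.9 kcal/mol barrier in free energy above the partners' complex.

And where does the step lead? It has a reaction energy that comes to 3.3 kcal/mol in electronic energy between the path's two minima (the zero here is the complex, not the separate molecules). The potential was trained to match ωB97M-V in def2-TZVPD. The energy of the saddle point was lowered by three tenths of a kcal/mol, a shift fitted to DFT on steps of this kind.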